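At the reactant end of the path, before any bond has started to change, the molecule is `CCOC(=O)[C:1]1=[CH:4][C@@H:5]([SiH3:2])[CH:8]=[CH:3]1`, and the step as drawn is `CCOC(=O)[C:1]1=[CH:4][C@@H:5]([SiH3:2])[CH:8]=[CH:3]1>>CCOC(=O)[C:1]1=[CH:3][C@H:8]([SiH3:2])[CH:5]=[CH:4]1`.

The step drawn here, read from left to right, is a [1,5]-sigmatropic shift of a silyl group around a cyclopentadiene ring.

What is the molecule at this end? It is a five-membered carbon ring, and the ring runs C1, C4, C5, C8, C3 and back to C1. Two of its bonds are drawn double, C1-C4 and C8-C3. The remaining ring carbon, C5, has no double bond and carries the silyl group and one hydrogen.

Which bonds form and which break? One bond of each kind changes at silicon. Si2-C5 breaks and Si2-C8 forms. C5 and C8 are direct neighbours in the ring, and they stay joined, so the silyl group moves from one ring carbon to the next.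

What happens to the double bonds? All four remaining bonds on the list lie in the ring. C1-C4 drops to a single bond, and C5-C4 rises to a double bond. C8-C3 drops to a single bond, and C3-C1 rises to a double bond. No ring bond breaks, and the ring is still five-membered at the product end.

What do the reacting atoms bear? C8, C3 and C4 each carry one hydrogen, and C5 carries its hydrogen beside the silyl group. Silicon holds three hydrogens. C1 carries no hydrogen: the ethyl ester group is attached there through its carbonyl carbon. C1 is bonded to C3 and C4, and the ester group stays on C1 throughout the step.

What stands at the product end? C8 now carries the silyl group and one hydrogen, and C5 is a doubly bonded ring carbon with one hydrogen. The silyl-bearing carbon is two bonds away from C1 at both ends, through C4 in the reactant and through C3 in the product. As drawn, the two ends have the same connectivity and opposite handedness at the silyl-bearing carbon, so the product is the mirror image of the reactant.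

A bond's progress is the share made of its change in Wiberg bond order from end to end of the path; the energies, electronic, in the gas phase, at B3LYP-D3(BJ)/def2-SVP, count from the minimum at the reactant end of the path. The step has a barrier of 13.6 kcal/mol and a reaction energy of -0.1 kcal/mol. The saddle point in numbers: Si2-C8 2.16 Å (bond order 0.42) and Si2-C5 2.16 Å (bond order 0.42).

50%: so far, on the mean, the two forming and breaking bonds have come at the saddle point; over 152 steps of the class, computed alike, the median is 51%, and the middle eight tenths run from 49% to 54%: this step lies at the lower edge of that span. Of these steps the half with a reaction energy of +1.4 kcal/mol or under has its saddle points at a median of 50%, the other half at 52%: in this class the bonds have come less far at the saddle points of the steps with the lower reaction energies; this step is of the half with the lower reaction energies. Its class beside two others computed alike, in the order of their median reaction energies; each gives that median and the median of how far the bonds have come at the saddle points: a 1,3-dipolar cycloaddition of a nitrone to an alkyne, 223 steps: -43.3 kcal/mol, 31%; a transfer of two hydrogens from formic acid to a carbonyl group, drawn as one step, 66 steps: -17.7 kcal/mol, 42%; this step's class, 152 steps: +1.4 kcal/mol, 51%.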